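Which bonds have to be made and broken in `C[C@@:1]1(c2ccncc2)[CH2:4][C:5](=O)[O:6]1>>C[C:1](c1ccncc1)=[O:6].O=[C:5]=[CH2:4]`, and what can I say about its barrier?

Two bonds break, C4-C1 and O6-C5, and two bonds stay in place and change their order, C4-C5 and C1-O6. As drawn, from left to right, this step is a [2+2] cycloreversion of a beta-lactone to a ketene and a carbonyl compound.

Now look at the reactant atom by atom, in `C[C@@:1]1(c2ccncc2)[CH2:4][C:5](=O)[O:6]1`. Its ring has four atoms: C1 is bonded to C4, C4 to C5, C5 to O6, and O6 back to C1. C1 carries those two ring bonds and two groups outside the ring: a methyl group and a pyridine ring, attached through the carbon opposite the ring nitrogen. These four substituents all differ, so C1 is a stereocentre, and the drawing gives its configuration. C4 is a methylene group with two hydrogens. C5 is the carbonyl carbon of the lactone and bears a doubly bonded oxygen outside the ring. That oxygen has no label, and none of the changing bonds touches it. O6 is the ring oxygen, singly bonded to C1 and to C5.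

Notice how the changes divide the ring. C4-C1 and O6-C5 share no atom, and neither do C4-C5 and C1-O6. The ring therefore separates into two fragments, one holding C1 and O6, the other holding C4 and C5. Every hydrogen stays on its carbon.

C1-O6 rises to a double bond, giving the ketone `C[C:1](=[O:6])c1ccncc1`, whose carbonyl carbon C1 bears the methyl group and the pyridine ring and is no longer a stereocentre. C4-C5 rises to a double bond, giving `[CH2:4]=[C:5]=O`, in which C5 holds two double bonds, one to C4 and one to its oxygen.

In this class one molecule passes through the saddle point; level, geometries and harmonic frequencies: B3LYP-D3(BJ)/def2-SVP; an ideal gas, 298.15 K, 1 atm; barriers count from the reactant at its lowest located minimum. From electronic to Gibbs free energy a barrier adds three changes: zero-point energy, thermal enthalpy, and entropy times minus the temperature. 48.6 kcal/mol in electronic energy, 45.3 kcal/mol in free energy: a correction of -3.3 kcal/mol. One molecule keeps its translation and nearly all its rotation: the entropy term alone comes to -0.8 kcal/mol. Four in five of 166 counted reactions of the class show a correction from -4.2 kcal/mol to -2.7 kcal/mol, median -3.4 kcal/mol; here it lies inside that range. For a further reaction of the class: its electronic barrier less 3.4 kcal/mol, margin 0.8 kcal/mol: enough in at least four of five counted reactions. What the median correction gives here, 45.2 kcal/mol, misses the computed 45.3 kcal/mol by 0.1 kcal/mol: inside the margin.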